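At the reactant end of the path every bond is still as drawn on the left of the reaction: `[Cl:5][C:4][Cl:9].CC(C)(c1cc(F)cc(F)c1)[C:7]#[CH:8]>>CC(C)(c1cc(F)cc(F)c1)[C:7]1=[CH:8][C@@:4]1([Cl:5])[Cl:9]`. As drawn, from left to right, this step is an addition of a singlet carbene to an alkyne (a cyclopropene forms).

The left side holds two molecules. One is the carbene `[Cl:5][C:4][Cl:9]`, a lone carbon, C4, that carries Cl5 and Cl9 and has no other bond and no hydrogen. The other is the alkyne `[CH:8]#[C:7]C(C)(C)c1cc(F)cc(F)c1`, whose triple bond runs between C7 and C8. The two ends of that triple bond are unlike. C8 is a terminal carbon and bears one hydrogen. C7 bears a quaternary carbon, and that carbon carries two methyl groups and a phenyl ring. The phenyl ring has a fluorine at each of its two meta positions. Neither fluorine stands on a reacting atom, and neither do the methyl groups.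

Which bonds have to change? C4 has to reach both alkyne carbons. C4-C8 forms and C4-C7 forms, so two new bonds end on the one carbene carbon. C8-C7 goes from the triple bond of the alkyne to the double bond of the product. No bond breaks in the drawing, and no atom leaves. The hydrogen stays on C8, and the quaternary carbon stays on C7. Cl5 and Cl9 are still on C4 at the right-hand end.

The product is `CC(C)([C:7]1=[CH:8][C:4]1([Cl:5])[Cl:9])c1cc(F)cc(F)c1`. It holds a three-membered ring. In that ring C4 is joined to C7 and to C8, and C7 and C8 are joined by the double bond. C4 now has four bonds, two to chlorine and two to carbon, and it bears no hydrogen. One end of the double bond, C8, carries the hydrogen. The other end, C7, carries the quaternary carbon with its two methyl groups and its difluorophenyl ring. Every atom of the two starting molecules ends up in this one product.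

Counted from the complex of the two partners, the energies are electronic, at B3LYP-D3(BJ)/def2-SVP in the gas phase; how far a bond has come is measured by the share made of its change in Wiberg bond order from end to end of the path. 3.4 kcal/mol is the barrier, -67.3 kcal/mol the reaction energy. The saddle point in numbers: C4-C8 2.61 Å (bond order 0.26) and C4-C7 2.16 Å (bond order 0.27). 25%: so far, on the mean, the two forming bonds have come at the saddle point; over 45 steps of the class, computed alike, the median is 26%, and the middle eight tenths run from 18% to 31%: this step lies inside that span. Up to a reaction energy of -66.8 kcal/mol, their median, these steps make up the more downhill half, with saddle points at a median of 26%; the other half at 24%: 2 points apart, the more downhill half the further along, but step by step the tie runs the other way (a correlation of +0.56 between reaction energy and progress): in this class the two halves do not part clearly; this step is of the more downhill half. Three classes computed alike, in the order of their median reaction energies, each with that median and with the median of how far the bonds have come at its saddle points: this step's class, 45 steps: -66.8 kcal/mol, 26%; a [3,3]-sigmatropic rearrangement of an allylic imidate to an amide (the Overman type), 90 steps: -19.1 kcal/mol, 45%; an electrocyclic ring opening of a cyclobutenone to a vinylketene, 632 steps: -1.5 kcal/mol, 59%. In this step's class the bonds have come within 8 points of the class's median in eight of ten or more of the steps: so much to allow for on a next step of the class.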